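`[Pd+:5](<-[OH:2][B-:1]([c:6]1ccc(F)cc1)(O)O)([c:3]1c(F)cc(S(=O)(=O)N2CCC(CC2)N2CCC(CC2)C)cc1F)<-[P:4](C(C)C)(C(C)C)C(C)C`

Two aryl groups to keep straight. One is a fluorophenyl ring, attached through C6 to boron B1, with its fluorine para to C6. The other is a heavily dressed ring attached through C3 to palladium Pd5: a fluorine sits on each ortho carbon, and para to C3 there is a sulfonyl group whose nitrogen belongs to a piperidine ring, which in turn carries a second piperidine, methylated at the far end.

Here is the step: `[Pd+:5](<-[OH:2][B-:1]([c:6]1ccc(F)cc1)(O)O)([c:3]1c(F)cc(S(=O)(=O)N2CCC(CC2)N2CCC(CC2)C)cc1F)<-[P:4](C(C)C)(C(C)C)C(C)C>>[Pd:5](<-[OH:2][B:1](O)O)([c:3]1c(F)cc(cc1F)S(N1CCC(CC1)N1CCC(CC1)C)(=O)=O)([c:6]1ccc(F)cc1)<-[P:4](C(C)C)(C(C)C)C(C)C`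

The change drawn is a transmetalation from a bound boronate.

Reading the left side, boron B1 holds three oxygens plus the aryl ring and carries a formal minus charge, while Pd5 carries a formal plus. The oxygen O2 is a hydroxyl on boron that also donates to Pd5, tying the two centres together through the O2-B1 bond. On the right side both charges are gone, and B1 is left with its three oxygens alone, as boric acid, which stays on Pd5 through O2.

OrbMol v2 (a neural network potential) supplied both geometries and energies. P4 belongs to triisopropylphosphine. C6 leaves B1 for Pd5.

The drawing leaves some things open. How far has the aryl group travelled at the top? Which groups face each other across palladium there? What happens to the phosphine's contact with Pd5 along the way? And what does the whole step cost and pay back?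

Now the geometry. At the start C6 is bound to B1 and already reaches the fourth site on Pd5. At the outset Pd5-C6 is 2.33 Å, at the top 2.13 Å, at the finish 2.03 Å. C6-B1 is 1.65 Å at the outset and 2.00 Å at the top. At the top C6 stands opposite P4, and O2 opposite C3. The angle C3-Pd5-C6 runs from 101° through 89° at the top to 83°. At the top the angle P4-Pd5-C6 is 175°, at the finish 177°.

The potential aims to copy ωB97M-V with def2-TZVPD.

Back to the other palladium contacts, the phosphine first and then the dressed aryl ring. At the top Pd5-P4 stands at 2.32 Å; it is 2.26 Å at the outset and 2.39 Å at the finish. Pd5-C3 goes from 1.99 Å at the outset to 1.99 Å at the top and to 1.98 Å at the finish.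

Counting starts at the starting form, in gas-phase electronic energy, if nothing else is said.

The step needs a climb of 10.8 kcal/mol in electronic energy to the saddle point.

One initial conformer lies behind the barrier.

I also write down 10.1 kcal/mol as the free energy of activation at 298 K (Grimme's treatment of low modes). My notes add a return barrier of 18.1 kcal/mol in electronic energy. The step ends 7.3 kcal/mol below its start in electronic energy. In free energy at 298 K the end lies at -8.0 kcal/mol against the start.

No further arrangement of the groups round palladium was computed.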